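Let us begin with what the forecaster had on the board: the two structures, the bonds that change, the level and the medium, and no number of the calculation at all. It had no energy, no length and no bond order. So we draw what it saw: `C=C[N:9]=[N+:8]=[N-:2].C/[CH:6]=[CH:5]\C1OCCO1>>C=C[N:9]1[N:8]=[N:2][C@H:5](C2OCCO2)[C@@H:6]1C`.

As drawn, from left to right, this step is a 1,3-dipolar cycloaddition of an azide to an alkene.

Partner A is `C=C[N:9]=[N+:8]=[N-:2]`, which bears N2, N8 and N9, and partner B is `C/[CH:6]=[CH:5]\C1OCCO1`, which bears C5 and C6.

Let us walk along the drawing. In partner A, N9 carries the vinyl group and is joined to N8, and N8 is joined to the terminal N2. In partner B, C5 carries the dioxolane ring and C6 carries the methyl group, and these two substituents stand cis across the double bond. The new bonds are N9-C6 and N2-C5. C6-C5 drops to a single bond, and N9-N8 drops to a single bond. The product holds a five-membered ring made of N9, N8, N2, C5 and C6, with the vinyl group still on N9 and the dioxolane ring still on C5.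

From here we follow the forecaster's reasoning and keep the calculation covered. What would it make of the height of the step? The forecaster reasoned that the azide must bend and that the alkene must lose its pi bond before the ring brings any return. It expected the cis arrangement of the substituents to add to that cost. From those costs the forecaster inferred a barrier above the complex of the two partners.

Then the two forming bonds. The forecaster mistook N2 for the more nucleophilic end, which in an azide is the substituted nitrogen, here N9, and thought that N2 would bond to C5. It reasoned that the methyl-bearing C6 would carry partial positive charge better than C5. The forecaster expected N9-C6 to be somewhat shorter than N2-C5 at the transition state. It thought the polarization would be weak and that the difference should be moderate.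

As for the place of the saddle point on the path, the forecaster judged that forming bonds of those lengths would go with an alkene only partly pyramidalized and an azide only partly bent. It concluded that the transition state would be central.

Now we uncover the calculation, and we start with the shape of the path: along the path the bonds change in one stage. One convention for what comes next: unless something else is named, an energy here is an electronic energy at ωB97M-V/def2-TZVP on geometries from B3LYP-D3(BJ)/def2-SVP in the gas phase and a barrier is counted from the complex of the two partners.

What do the two partners offer each other? In partner A the calculation places the HOMO of partner A at -6.6 eV at B3LYP-D3(BJ)/def2-SVP and the LUMO of partner A at -1.1 eV at B3LYP-D3(BJ)/def2-SVP. In partner B it places the HOMO of partner B at -6.8 eV at B3LYP-D3(BJ)/def2-SVP and the LUMO of partner B at 0.2 eV at B3LYP-D3(BJ)/def2-SVP. Which pairing of orbitals sits closer? The gap from the HOMO of partner B to the LUMO of partner A at B3LYP-D3(BJ)/def2-SVP, 5.7 eV, is smaller than the gap from the HOMO of partner A to the LUMO of partner B at B3LYP-D3(BJ)/def2-SVP, 6.8 eV.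

How much does reaching the saddle-point shape cost each partner? Partner A needs 20.6 kcal/mol of electronic energy to distort partner A into its transition-state shape at B3LYP-D3(BJ)/def2-SVP in the gas phase. Partner B needs 8.0 kcal/mol of electronic energy to distort partner B into its transition-state shape at B3LYP-D3(BJ)/def2-SVP in the gas phase. Set against these two costs is an electronic interaction energy of -17.1 kcal/mol between the two distorted partners at the transition state at B3LYP-D3(BJ)/def2-SVP in the gas phase. The 20.6 kcal/mol of electronic energy to distort partner A, the 8.0 kcal/mol of electronic energy to distort partner B and the electronic interaction energy of -17.1 kcal/mol between them add up to the barrier of 11.5 kcal/mol in electronic energy above the separated molecules at B3LYP-D3(BJ)/def2-SVP in the gas phase.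

The climb we care about comes out as a 24.1 kcal/mol barrier above the complex of the two partners, in electronic energy at ωB97M-V/def2-TZVP//B3LYP-D3(BJ)/def2-SVP in the gas phase. The blind forecast of 24.0 kcal/mol for the barrier in electronic energy above the complex of the two partners at ωB97M-V/def2-TZVP//B3LYP-D3(BJ)/def2-SVP in the gas phase was 0.1 kcal/mol too low, which counts as a hit. The path as a whole carries a reaction energy of -27.8 kcal/mol between the minima at the two ends of the path, in electronic energy at ωB97M-V/def2-TZVP//B3LYP-D3(BJ)/def2-SVP in the gas phase.

Now the forming bonds, one at a time. The optimised saddle point has N9-C6 at 2.20 Å at the transition state. The forecast of 2.15 Å for N9-C6 was 0.05 Å too short, which counts as a hit. The other forming bond appears as N2-C5 at 2.14 Å. The forecast of 2.30 Å for N2-C5 was 0.16 Å too long. The guess that N9-C6 would be shorter than N2-C5 at the transition state does not hold. For scale, the path closes with N9-C6 at 1.47 Å at the product end of the path and N2-C5 at 1.48 Å.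

Before we count progress, one more convention: charges are IAO charges and bond orders are Wiberg bond orders in the IAO basis, at B3LYP-D3(BJ)/def2-SVP. The saddle point shows an N9-C6 bond order of 0.29 at the transition state and an N2-C5 bond order of 0.35. In the same structure we find an N9-N8 bond order of 1.39, an N8-N2 bond order of 2.10 and a C6-C5 bond order of 1.53. Between the partners, partner B has given up 0.09 e of charge at the transition state, and partner A has taken up 0.09 e of charge at the transition state.

How far have the new bonds come? In the calculation, N9-C6 has made 30% of its change in bond order at the transition state, and N2-C5 has made 35% of its change in bond order. On average the two forming bonds stand at 33% of their change in bond order. The blind forecast that the transition state would be central does not hold: the transition state is early.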